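What does this ring do when it comes apart, and how high is the barrier for it?

Begin with the drawing, `O=[C:7]1[CH2:6][C:4](c2ccc(F)cc2)=[C:9](C(F)(F)F)[CH2:2][O:5]1>>O=[C:7]=[O:5].Fc1ccc([C:4](=[CH2:6])[C:9](C(F)(F)F)=[CH2:2])cc1`. On the left stands a six-membered ring of five carbons and one oxygen, a lactone. C7 is the carbonyl carbon, and O5 is the ring oxygen bonded to it. The methylene carbon C6 sits next to C7, and the methylene carbon C2 sits next to O5. Between these two methylene groups lies the one carbon-carbon double bond of the ring, joining C4 and C9. C4 carries the fluorophenyl group and is bonded to C6. C9 carries the trifluoromethyl group and is bonded to C2. So each carbon of that double bond has one substituent and one methylene arm.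

Now read the right side. One product is carbon dioxide, `O=[C:7]=[O:5]`, made of C7, O5 and the carbonyl oxygen. The other is the diene `[CH2:6]=[C:4]([C:9](=[CH2:2])C(F)(F)F)c1ccc(F)cc1`, in which C6, C4, C9 and C2 stand in a row, with both substituents still on their carbons. The ring therefore has to open in two places. C6-C7 breaks, and C2-O5 breaks. No bond appears between atoms that were apart in the ring, and the other four bonds change only in order. O5-C7 rises to a double bond, which gives C7 its two double bonds to oxygen. C6-C4 rises to a double bond, C9-C2 rises to a double bond, and C4-C9 drops to a single bond. The two methylene groups end up as the two ends of the diene.

The question of height belongs to the saddle point between the ring and these two products. No structure was relaxed in a solvent: each number there rests on single points at the gas-phase geometries and is set against the gas phase; energies are electronic, at B3LYP-D3(BJ)/def2-SVP, the barrier counted from the minimum at the reactant end of the path; 0.5 kcal/mol or less counts as about the same. This step has, in the calculation, a barrier of 37.2 kcal/mol in the gas phase. In the conductor-like model acetonitrile lowers the barrier by 1.0 kcal/mol and toluene lowers it by 0.5 kcal/mol: the second counts as about the same as in the gas phase. In SMD acetonitrile lowers the barrier by 0.2 kcal/mol and toluene raises it by 0.2 kcal/mol: both count as about the same as in the gas phase. The fluorophenyl group on C4 and the trifluoromethyl group on C9 stay on their carbons throughout the step. The two continuum models part most for acetonitrile: SMD gives a barrier 0.8 kcal/mol higher than the conductor-like model. By charge is meant the IAO charge. The labelled atoms are C7, C6, C4, C9, C2 and O5 of the drawn ring, and at them C6-C7 and C2-O5 break, O5-C7, C6-C4 and C9-C2 rise to double bonds, and C4-C9 drops to a single bond. Signs aside, the labelled atoms bear 0.24 e more charge at the transition state than at the reactant end of the path. In every 100 steps computed alike whose labelled atoms bear over 0.10 e more charge, signs aside, at the transition state, acetonitrile in the conductor-like model lowers the barrier in 64, raises it in 16 and leaves it about the same in 20: this step belongs to the 64 with the lower barrier; in SMD acetonitrile leaves this step's barrier about the same.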